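Bonds form and break across this step: `C[C@@H]1C[C:3](=[O:2])[C@H]2C(C)(C)CCC[C@]2(C)[C@H]1CCc1ccoc1.[IrH+:1]<-1<-2<-3<-4<-5([N:4](CC[NH2:6]5)S(=O)(c5ccc(cc5)C)=O)<-[cH]5[cH]4[cH]1[cH]2[cH-]35>>C[C@@H]1C[C@@H:3]([OH:2])[C@H]2C(C)(C)CCC[C@]2(C)[C@H]1CCc1ccoc1.[Ir+:1]<-1<-2<-3<-45(<-[cH]6[cH]1[cH-]2[cH]4[cH]63)[NH:6]CC[N:4]5S(=O)(c1ccc(C)cc1)=O`. As the drawing has it, C3-H1 and O2-H6 form, and Ir1-H1 and N6-H6 break. Both energies and geometries were obtained with the neural network potential OrbMol v2. The ligands on Ir1 at the start include cyclopentadienyl and a tosylated ethylenediamine. Ir1 is bonded to all the carbons of the ring and to N4 and N6, which an ethylene bridge joins into a chelate ring with the metal. N4 carries the sulfonyl group with its methylphenyl ring, while N6 carries H6 and a further hydrogen. H1 sits on Ir1 as a hydride. What happens here is the reduction of a carbonyl group by an iridium hydride and the amine bound beside it. The carbonyl group in question is a ketone: O2 is doubly bonded to C3, and C3 lies in one of a pair of fused carbon rings that bear methyl groups. The same ring holds an ethylene chain ending in a furan ring, and this furan ring stays as drawn at both ends of the step. The drawn end is a secondary alcohol beside an iridium amide, with N6 keeping one hydrogen and both nitrogens still on Ir1. The whole is neutral, as the charges drawn on the metal and on its ring cancel.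

The drawing leaves several matters open. Do the two molecules part during the step? Does the hydride arrive at C3 before the proton arrives at O2? How far does the carbonyl bond stretch, and do the bonds from the metal to its nitrogens change? What does the climb cost, and where does the alcohol lie against the start?

At the start and at the end the two drawn molecules form a single complex. The hydrogens come next, starting from their donors. Ir1-H1 is 1.59 Å in the first minimum and 1.83 Å at the saddle point. In the first minimum N6-H6 is 1.02 Å, at the transition state 1.23 Å. The angle Ir1-H1-C3 is 140° in the transition state. The hydride still bridges metal and carbon at the saddle point, nearer to carbon, while the proton is on the move. Their destinations follow. At the saddle point C3-H1 is 1.28 Å, in the second minimum 1.10 Å. O2-H6 is 0.97 Å in the second minimum. No length is given for O2-H6 at the saddle, where the method is less certain. The carbonyl group and the chelate come after them. At the transition state O2-C3 is 1.32 Å; it is 1.22 Å in the first minimum and 1.42 Å in the second minimum. Ir1-N6 is 2.14 Å in the first minimum, 2.09 Å at the transition state and 1.94 Å in the second minimum. Ir1-N4 is 2.10 Å at the saddle point, against 2.11 Å in the first minimum and 2.01 Å in the second minimum.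

The energies end the walk. OrbMol v2 was fitted to ωB97M-V/def2-TZVPD; a small network trained at this level on similar steps corrected its electronic energies. The electronic energies include no zero-point energy, and a hydrogen moves in this step. Counting starts at the starting form, in gas-phase electronic energy. The step demands a 25.2 kcal/mol barrier. Just one starting conformer and arrangement of the partners was followed. Counted from the start, the final form is 7.7 kcal/mol higher. The alcohol complex then faces a barrier of 17.5 kcal/mol for the way back. The other steps of the cycle were left out.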